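`CO[C@@H:7]1[C:6](=O)[CH:4]=[C:9]1c1cccnc1>>CO/[CH:7]=[C:9](/c1cccnc1)[CH:4]=[C:6]=O`

`CO[C@@H:7]1[C:6](=O)[CH:4]=[C:9]1O[Si](C)(C)C>>CO/[CH:7]=[C:9](/O[Si](C)(C)C)[CH:4]=[C:6]=O`

The two reactions shown share their class: either one, taken from left to right as drawn, is an electrocyclic ring opening of a cyclobutenone to a vinylketene.

The single change between the two structures is the group on C9: the 3-pyridyl member carries a pyridine ring there, bonded through a ring carbon, and the trimethylsiloxy member carries an oxygen that links C9 to a silicon atom with three methyl groups. The left-hand side of each reaction is a four-membered carbon ring with a ketone carbonyl, one ring double bond and a ring carbon bearing a methoxy group. The right-hand side of each reaction has an open chain in place of that ring, and a ketene stands at one of its ends. The changes in the drawing are the same for both members. The C6-C7 bond breaks, and the ring is gone. The C6-C4 bond rises to a double bond, and C6 then has double bonds to C4 and to its oxygen. The C9-C7 bond rises to a double bond. The C4-C9 bond drops to a single bond. On both sides the varied group sits directly on C9, an atom whose bonds change. C9 is also next to C7, one end of the broken bond.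

A difference of 1.0 kcal/mol or less is too close to call; above that, the lower reaction energy is the more negative or less positive one; the structures of reactants and products were optimised once, at B3LYP-D3(BJ)/def2-SVP, and their harmonic frequencies come from that level too; either member's reaction energy is a difference between the reactant and the product, each at its lowest located minimum: right-hand side less left-hand side; neither the level nor the medium changes: each number is a reaction energy at B3LYP-D3(BJ)/def2-SVP in the gas phase; the conditions behind a free energy are an ideal gas at 1 atm for each molecule, and 298.15 K.

Taken in electronic energy, the reaction energy is -4.4 kcal/mol in the 3-pyridyl member's case and 3.7 kcal/mol in the trimethylsiloxy member's; the two differ by 8.1 kcal/mol, with the 3-pyridyl member the lower.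

For the reaction energy in free energy the calculation returns -6.9 kcal/mol for the 3-pyridyl member and 0.6 kcal/mol for the trimethylsiloxy member; the difference comes to 7.5 kcal/mol, and the lower value belongs to the 3-pyridyl member.

Run the trimethylsiloxy member's reaction forwards and the 3-pyridyl member's backwards, on paper: the energy of that exchange is the trimethylsiloxy member's reaction energy less the 3-pyridyl member's.

The shifts from electronic energy to free energy are -2.5 kcal/mol (the 3-pyridyl member) and -3.1 kcal/mol (the trimethylsiloxy member); the difference reads +8.1 kcal/mol in electronic energy and +7.5 kcal/mol in free energy and so changes by 0.6 kcal/mol.

For this class the count runs over 275 pairs, which draw on 256 reactions: signs aside, the median is 2.0 kcal/mol for a reaction energy's shift and 0.5 kcal/mol for a difference's change, and 1.0 kcal/mol bounds the change in eight pairs out of ten; of 198 pairs with a lower member in electronic energy, that member is still the lower in free energy in 188, the other one in none, and the call is too close in 10; this pair was itself counted.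

On a further pair from this class, carry the difference in electronic energy over unchanged; eight times out of ten the difference in free energy lies within 1.0 kcal/mol of that; the ranking is kept in 188 of 198 ranked pairs; for a single reaction energy the median shift is 2.0 kcal/mol, two times the difference's 0.5 kcal/mol or more; the counts compare one setting with the other and give no verdict on the harmonic treatment.

Held against that rule, this pair's difference changes by 0.6 kcal/mol, within the rule's 1.0 kcal/mol; in electronic energy as in free energy, the lower reaction energy belongs to the 3-pyridyl member.

How often such an estimate holds was counted on some computed cases of the class; for further cases it may hold less often.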